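`O=[C:7]1[CH:9]=[C:5](c2ccco2)[C@@H:8]1F`

Four bonds are at issue in this step, C7-C8, C7-C9, C5-C8 and C9-C5, and the reaction as drawn is `O=[C:7]1[CH:9]=[C:5](c2ccco2)[C@@H:8]1F>>O=[C:7]=[CH:9]/[C:5](c1ccco1)=[CH:8]\F`. As drawn, from left to right, this step is an electrocyclic ring opening of a cyclobutenone to a vinylketene.

The reactant, `O=[C:7]1[CH:9]=[C:5](c2ccco2)[C@@H:8]1F`, contains a four-membered ring of C7, C9, C5 and C8. C7 is the carbonyl carbon, doubly bonded to its oxygen and singly bonded to C9 and to C8 within the ring. C9 carries one hydrogen and is joined to C5 by the double bond of the ring. C5 carries a furan ring, attached through the furan carbon next to the furan oxygen. C8 is the saturated ring carbon, with one hydrogen and one fluorine, and it is a stereocentre as drawn. The atoms of the furan ring carry no labels, and none of its bonds is among those that change.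

The ring bond C7-C8 breaks, and it is the one bond lost in this step. No bond forms between atoms that were unbonded in the reactant. C7-C9 rises to a double bond. C5-C8 rises to a double bond. C9-C5 drops to a single bond.

What is new in the product, `O=[C:7]=[CH:9]/[C:5](c1ccco1)=[CH:8]\F`, is an open chain in place of the four-membered ring. C7 now bears two double bonds, one to its oxygen and one to C9, and this is the ketene unit. C8 now bears its hydrogen and fluorine on a carbon-carbon double bond, and its stereocentre is gone. As drawn, the fluorine on C8 and the atom C9 on C5 stand cis across that double bond.

In this class one molecule passes through the saddle point; level, geometries and harmonic frequencies: B3LYP-D3(BJ)/def2-SVP; an ideal gas, 298.15 K, 1 atm; barriers count from the reactant at its lowest located minimum. Added here are the changes in zero-point energy and thermal enthalpy and the entropy term, which is minus the temperature times the change in entropy. In electronic energy 34.4 kcal/mol, in free energy 32.6 kcal/mol: this reaction's correction comes to -1.8 kcal/mol. Four in five of 606 counted reactions of the class show a correction from -2.4 kcal/mol to -1.3 kcal/mol, median -1.8 kcal/mol; here it lies inside that range. Among these reactions a correction of -1.8 kcal/mol brought the electronic barrier to the one in free energy, within a margin of 0.6 kcal/mol, in at least four cases in five. Here: 34.4 kcal/mol less 1.8 kcal/mol leaves 32.6 kcal/mol, against 32.6 kcal/mol computed: 0.0 kcal/mol apart, inside the margin.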